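`[Pd:4]([C@@H:6]([CH2:3]c1c(F)c(c(F)c(c1)-n1c(=O)nc(-c2c(cccc2F)F)s1)Cl)C(OC)=O)(<-[P:5](C1CCCCC1)(C1CCCCC1)C1CCCCC1)[Br:1]`

We begin with the organic partner, a chain of C6 and C3 that sits on Pd4 through C6. C6 also carries a methyl ester, and C3 carries an aryl ring bearing fluorine, chlorine and a five-membered ring with sulfur. On the board we write the step: `[Pd:4]([C@@H:6]([CH2:3]c1c(F)c(c(F)c(c1)-n1c(=O)nc(-c2c(cccc2F)F)s1)Cl)C(OC)=O)(<-[P:5](C1CCCCC1)(C1CCCCC1)C1CCCCC1)[Br:1]>>[PdH:4]<-1(<-[P:5](C2CCCCC2)(C2CCCCC2)C2CCCCC2)([Br:1])<-[CH:6](=[CH:3]1c1c(F)c(c(F)c(-n2c(=O)nc(-c3c(F)cccc3F)s2)c1)Cl)C(=O)OC`.

What happens here is the loss of a beta hydrogen from a palladium alkyl to the metal. The ligands of Pd4 at the start include tricyclohexylphosphine and bromide. At the start H3 and C3 are held by Pd4 in an agostic contact, which the drawing omits. As drawn, Pd4-H3 forms, and C3-H3 breaks; C3 joins Pd4 as part of the bound alkene. The neural network potential OrbMol v2 produced both energies and geometries.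

The forecaster worked from the drawing, the kind of step and a note on the starting form, with no number in hand. It reasoned that the site on Pd4 was already open and the chain already turned, leaving only the passage of H3 from an agostic contact to a true hydride, a shallow kind of step on neutral palladium. It took the strong donor P5 opposite C6 to weaken Pd4-C6 and ease its conversion to a side-on hold, and the weak donor Br1 opposite the agostic site to give the incoming hydride a comfortable seat. The bulky phosphine, it thought, pushed the alkyl towards the bromide side into a compact arrangement, while the aryl group on C3 helped that carbon flatten and stabilised the developing alkene by conjugation, even as its electron-poor ring weakened the agostic contact a little. The ester on C6 made the alkene a good acceptor but also strengthened the alkyl bond, which kept the barrier from vanishing. It settled on a modest barrier and a late saddle point, with the hydride almost finished and C3-H3 stretched well past its agostic length.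

The lengths from the calculation go on the board first. C3-H3 is 1.21 Å in the starting form and 1.64 Å at the top of the barrier, and the forecast of 1.55 Å for C3-H3 at the transition state lay 0.09 Å too short. Pd4-H3 goes from 1.56 Å at the top of the barrier to 1.53 Å in the final form; the guess for Pd4-H3 in the transition structure, 1.58 Å, ended up 0.02 Å too long. Pd4-C3 goes from 2.28 Å in the starting form to 2.24 Å at the top of the barrier. Pd4-C6 goes from 2.05 Å in the starting form to 2.15 Å at the top of the barrier and to 2.26 Å in the final form. C6-C3 reads 1.41 Å at the top of the barrier, against 1.48 Å in the starting form and 1.37 Å in the final form. At the top of the barrier Pd4-P5 reads 2.30 Å; it is 2.35 Å in the starting form and 2.26 Å in the final form. Pd4-Br1 is 2.44 Å in the starting form, 2.48 Å at the top of the barrier and 2.52 Å in the final form. The angle C3-H3-Pd4 is 89° at the top of the barrier and 72° in the final form. At the start C6 stands across Pd4 from P5, at the end the former H3 from Br1; rearranged forms were left out. The bound alkene ends with its two groups on one side of the double bond.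

OrbMol v2 imitates ωB97M-V/def2-TZVPD; a small network taught at this level on similar steps corrected the electronic energies. Now we turn from lengths to the energy column. The zero is the starting minimum, in gas-phase electronic energy, except where stated. We find a barrier of 2.8 kcal/mol in electronic energy. The barrier is that of one initial conformer. For the barrier in electronic energy the guess was 5.5 kcal/mol, 2.7 kcal/mol too high. The thermal terms come from the potential without the correction. With them we reach an activation barrier of 1.6 kcal/mol in free energy (298 K, one atmosphere, low modes after Grimme). The end lies at 0.6 kcal/mol in electronic energy against the start, which counts as level; in free energy at 298 K, end minus start is 0.0 kcal/mol. In one direction, forward or back, the barrier lies near the method's error. Zero-point energy is missing from the electronic energies, while a hydrogen moves in this step.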